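`C[C:2]1=[CH:5]C[CH:3]=[CH:9]1.N#C[C:6]#[CH:1]`

The ring of six atoms in which the bonds change runs through C5, C2, C9, C3, C1 and C6 in the reaction `C[C:2]1=[CH:5]C[CH:3]=[CH:9]1.N#C[C:6]#[CH:1]>>C[C:2]1=[CH:9][C@@H:3]2C[C@H:5]1[C:6](C#N)=[CH:1]2`. Four of these atoms, C5, C2, C9 and C3, make up the diene, with double bonds C5-C2 and C9-C3 and the single bond C2-C9 between them. The cyclopentadiene ring has five carbons. A methyl group sits on C2, a hydrogen on each of C5, C9 and C3, and a methylene group stands between C3 and C5, the two ends of the diene. The remaining two atoms, C6 and C1, are the triple bond of cyanoacetylene: C6 bears the cyano group and C1 a hydrogen. Two bonds form: C5-C6 forms at the diene end next to C2, and C3-C1 forms at the other diene end. In the same step, C5-C2 and C9-C3 drop to single bonds, C2-C9 rises to a double bond, and C6-C1 drops to a double bond. C3 and C5 now each bear a hydrogen and three carbon neighbours. A card (a summary in numbers, counted over reactions of one class) of this reaction's class rests on 36 reactions that we have computed ourselves; each is, as drawn, a Diels-Alder reaction with an alkyne as the dienophile; they all pair cyanoacetylene or dicyanoacetylene with a cyclopentadiene or a furan that bears one group, or with a 1,3-butadiene that bears one or two groups; they have 10 to 11 non-hydrogen atoms in all. All energies here are electronic, at ωB97M-V/def2-TZVP//B3LYP-D3(BJ)/def2-SVP in the gas phase, and a barrier is measured from the separated molecules. The card's median barrier is 17.5 kcal/mol, and eight of ten of its barriers lie between 15.7 kcal/mol and 22.2 kcal/mol. The card's test on itself: each member is left out in turn and given the median of the others; the mean absolute error is 2.0 kcal/mol, and 64% of the estimates lie within two kcal/mol. Left out in its turn, this reaction is given 17.5 kcal/mol. The calculation on this reaction itself puts the barrier at 15.7 kcal/mol. Among the card's barriers this one lies at the lower edge of the span that holds eight of ten, within 0.1 kcal/mol of that end. Estimate and calculation lie 1.8 kcal/mol apart, the estimate too high; on the mean the card errs by 2.0 kcal/mol, so this miss is about as large. Of the two forming bonds the card counts, in each reaction, the shorter and the longer; at the saddle point, the shorter forming bond (C3-C1 here) spans 1.97 Å to 2.21 Å over the card's middle eight tenths, is estimated at 2.07 Å and calculated at 2.09 Å; the longer forming bond (C5-C6 here) spans 2.37 Å to 2.76 Å over the card's middle eight tenths, is estimated at 2.52 Å and calculated at 2.47 Å.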